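Notes to self on one ring closure, forecast against calculation. What the forecaster could see: the two drawn structures, the list of bonds that change, the level and the medium. What it could not see: any number of the calculation, neither an energy nor a length.

The reactant is `C[C:8](C(=O)C[CH:6]=O)=[O:3]`. The product is `C[CH:8]1C(=O)C[C:6](=O)[O:3]1`. Reading them off: C6 is the aldehyde carbon and carries H6; C8 is a ketone carbon with a methyl group on one side and a second ketone carbon on the other; O3 is the oxygen on C8. In the product the former H6 sits on C8, and O3 bridges C8 and C6 inside a ring of five atoms. So C8-H6 forms, C6-O3 forms, C6-H6 breaks, and C8-O3 drops to a single bond. The reacting atoms C8, O3, C6 and H6 make a ring of four atoms at the transition state.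

Now the forecast. The forecaster reasoned that the four reacting atoms would be squeezed into a tight cycle with poor overlap for the shift of H6. It thought that the hydrogen could not line up with the pi system at C8, and that no acid, base or metal was there to polarise either carbonyl group. The forecaster concluded that an uncatalysed shift of this kind should be very costly, even though it expected a stable product. For the geometry it expected C6-H6 to be roughly half broken and stretched. It expected C6-O3 to be still long, since the forecaster thought that the oxygen attack would come a little behind the hydride motion. The forecaster judged that the geometry should stand in the middle between the two sides.

Next, what the calculation gives, geometry before energy. The saddle point shows C8-H6 at 1.36 Å and C6-O3 at 2.07 Å and C6-H6 at 1.56 Å at the transition state. A note on terms: by bond order is meant the Wiberg bond order in the IAO basis, by charge the IAO charge, at B3LYP-D3(BJ)/def2-SVP on the data set's geometries. For the two new bonds the calculation gives a C8-H6 bond order of 0.49 at the transition state and a C6-O3 bond order of 0.32. For the breaking bond it gives a C6-H6 bond order of 0.30, and for the former carbonyl bond a C8-O3 bond order of 1.28. On how much of its change each has made: C8-H6 has made 54% of its change in bond order, C6-O3 has made 29% of its change in bond order, and C6-H6 has made 67% of its change in bond order. On the oxygen bond against the breaking bond: at the transition state, C6-H6 is further along than C6-O3. As an overall measure, on average the three forming and breaking bonds stand at 50% of their change in bond order at the transition state. The calculation also gives a synchronicity of 0.79 at the transition state. The charges on the migrating hydrogen and on the oxygen come out as 0.01 e on H6 at the transition state and -0.54 e on O3.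

Then the energies, and the convention comes with them: barriers are counted from the reactant as the data set optimised it on its own; unless something else is named they are given in electronic energy, in the gas phase, at B3LYP-D3/TZVP. The energies are the RGD1 data set's own, at B3LYP-D3/TZVP; the set assigned the saddle point to this reaction with a trained classifier and reports no path followed from it at a DFT level; bond orders and charges are ours, at B3LYP-D3(BJ)/def2-SVP on the data set's geometries. The calculation gives a 60.4 kcal/mol barrier in electronic energy at B3LYP-D3/TZVP in the gas phase (above the reactant as the data set optimised it on its own). Between the two sides it gives a -17.3 kcal/mol reaction energy in electronic energy at B3LYP-D3/TZVP in the gas phase (between the molecules of the two sides, each as the data set optimised it on its own). For the way back it gives a reverse barrier of 77.6 kcal/mol in electronic energy at B3LYP-D3/TZVP in the gas phase (above the product as the data set optimised it on its own).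

Verdicts, item by item. On the barrier: the blind forecast of 45.0 kcal/mol for the barrier in electronic energy at B3LYP-D3/TZVP in the gas phase (above the reactant as the data set optimised it on its own) came out 15.4 kcal/mol too low. On the breaking bond: the blind forecast of 1.35 Å for C6-H6 at the transition state came out 0.21 Å too short. On the ring-closing bond: the forecast of 1.90 Å for C6-O3 came out 0.17 Å too short. On the position of the saddle point: the blind forecast that the transition state would be central holds: this is a central transition state.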